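Which bonds must be made and broken in `C[Si](C)(C)C[C:4](=[CH2:6])[CH2:9][S:8][C:3]#[N:5]>>C[Si](C)(C)C[C:4]([CH2:6][N:5]=[C:3]=[S:8])=[CH2:9]`? N5-C6 forms and S8-C9 breaks. The step drawn here, read from left to right, is a [3,3]-sigmatropic rearrangement of an allylic cyanate or thiocyanate to an isocyanate or isothiocyanate. What else has to change on the way across? Reading both sides, C3-S8 rises to a double bond, C9-C4 rises to a double bond, C4-C6 drops to a single bond, and the triple N5-C3 is drawn double on the right. At the saddle point the reacting atoms form a ring of six atoms: S8, C3, N5, C6, C4 and C9.

A sceptic asks next where that saddle point comes from. The saddle point and the minima on both sides were optimised at B3LYP-D3(BJ)/def2-SVP, and every further level here is a single point on those geometries. Three things have to be known. How high is the barrier? Where does the product lie against the reactant? How far do those two numbers differ from level to level?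

Barriers are counted from the reactant at its lowest located minimum; unless something else is named they are given in electronic energy, in the gas phase, at B3LYP-D3(BJ)/def2-SVP. The climb from the reactant comes out as an 18.4 kcal/mol barrier at B3LYP-D3(BJ)/def2-SVP in the gas phase, in electronic energy, above the reactant at its lowest located minimum. For the product, the calculation has a -12.3 kcal/mol reaction energy at B3LYP-D3(BJ)/def2-SVP in the gas phase, in electronic energy, between the reactant and the product, each at its lowest located minimum.

How much of that barrier belongs to the level? The test needs a second level on the same structures, and PBE0-D3(BJ)/def2-TZVP comes next. The saddle point now stands at a 23.7 kcal/mol barrier at PBE0-D3(BJ)/def2-TZVP//B3LYP-D3(BJ)/def2-SVP in the gas phase, in electronic energy, above the reactant at its lowest located minimum. The product end comes out as a -8.2 kcal/mol reaction energy at PBE0-D3(BJ)/def2-TZVP//B3LYP-D3(BJ)/def2-SVP in the gas phase, in electronic energy, between the reactant and the product, each at its lowest located minimum. In electronic energy in the gas phase, the change from B3LYP-D3(BJ)/def2-SVP to PBE0-D3(BJ)/def2-TZVP//B3LYP-D3(BJ)/def2-SVP raises the barrier, counted from the reactant at its lowest located minimum, by 5.3 kcal/mol.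

One level is still a thin test, and a sceptic asks for a third: what does ωB97X-D/def2-TZVP make of these same structures? The saddle point here stands at a 28.1 kcal/mol barrier at ωB97X-D/def2-TZVP//B3LYP-D3(BJ)/def2-SVP in the gas phase, in electronic energy, above the reactant at its lowest located minimum. The product end comes out as a -7.1 kcal/mol reaction energy at ωB97X-D/def2-TZVP//B3LYP-D3(BJ)/def2-SVP in the gas phase, in electronic energy, between the reactant and the product, each at its lowest located minimum. In electronic energy in the gas phase, the change from B3LYP-D3(BJ)/def2-SVP to ωB97X-D/def2-TZVP//B3LYP-D3(BJ)/def2-SVP raises the barrier, counted from the reactant at its lowest located minimum, by 9.7 kcal/mol.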